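Notes for later, starting with the drawing: `COC[C:7]#[N+:5][N-:6][C:2](OC)=[O:4]>>COC[c:7]1[n:5][n:6][c:2](OC)[o:4]1`. On the left, C7 carries a methoxymethyl group and is triply bonded to N5, which has the formal plus charge. N6, bonded to N5, has the formal minus charge and carries the carbonyl carbon C2. C2 holds a methoxy group and the carbonyl oxygen O4. On the right, those same atoms make up the ring, with the methoxymethyl group still on C7 and the methoxy group still on C2. The product ring as drawn is five-membered.

The step drawn here, read from left to right, is a ring closure of an N-acyl nitrile imine to a 1,3,4-oxadiazole. The ring closes through the carbonyl oxygen of the alkoxycarbonyl group on nitrogen, not through that group's alkoxy oxygen.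

The one bond drawn as new is C7-O4, and nothing is drawn as breaking. C2-O4 drops to a single bond, C7-N5 drops from a triple to a double bond, and N6-C2 gains double-bond character. The saddle point and the minima on both sides were optimised at B3LYP-D3(BJ)/def2-SVP, and the other two levels here are single points on those geometries. How high is the barrier at the geometry's own level? What do the two single points give for it, and how far apart do the numbers lie?

The level here is B3LYP-D3(BJ)/def2-SVP in the gas phase and the kind of energy electronic energy, save where another is named; a barrier is measured from the reactant at its lowest located minimum. This step faces a barrier above the reactant at its lowest located minimum, in electronic energy at B3LYP-D3(BJ)/def2-SVP in the gas phase that comes to 11.6 kcal/mol. The first single point gives a barrier above the reactant at its lowest located minimum, in electronic energy at M06-2X/6-31G(d)//B3LYP-D3(BJ)/def2-SVP in the gas phase that comes to 11.7 kcal/mol. The remaining single point carries a barrier above the reactant at its lowest located minimum, in electronic energy at M06-2X/def2-TZVP//B3LYP-D3(BJ)/def2-SVP in the gas phase that comes to 12.3 kcal/mol.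

Now the other end of the path: where does the product sit against the reactant, level by level? The geometry's own level has a reaction energy between the reactant and the product, each at its lowest located minimum, in electronic energy at B3LYP-D3(BJ)/def2-SVP in the gas phase that comes to -20.6 kcal/mol. For the first single point, the figure is a reaction energy between the reactant and the product, each at its lowest located minimum, in electronic energy at M06-2X/6-31G(d)//B3LYP-D3(BJ)/def2-SVP in the gas phase that comes to -30.1 kcal/mol. The remaining single point reports a reaction energy between the reactant and the product, each at its lowest located minimum, in electronic energy at M06-2X/def2-TZVP//B3LYP-D3(BJ)/def2-SVP in the gas phase that comes to -27.5 kcal/mol.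

Back to the barrier, then, and how far each single point stands from the geometry's own level, in the same order. With B3LYP-D3(BJ)/def2-SVP as the reference, M06-2X/6-31G(d)//B3LYP-D3(BJ)/def2-SVP moves the barrier, counted from the reactant at its lowest located minimum, by no more than 0.1 kcal/mol, which counts as about the same, in electronic energy in the gas phase. For the second single point, with B3LYP-D3(BJ)/def2-SVP as the reference, M06-2X/def2-TZVP//B3LYP-D3(BJ)/def2-SVP moves the barrier, counted from the reactant at its lowest located minimum, by no more than 0.7 kcal/mol, which counts as about the same, in electronic energy in the gas phase.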